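The bonds that have to change in `C[Si](C)(C)[C:8]1=[CH:6][C:3](=O)[C@@H:5]1C#N>>C[Si](C)(C)/[C:8]([CH:6]=[C:3]=O)=[CH:5]/C#N` are C3-C5, C3-C6, C8-C5 and C6-C8. The step drawn here, read from left to right, is an electrocyclic ring opening of a cyclobutenone to a vinylketene.

The molecule on the left is a four-membered carbon ring, with C3, C5, C8 and C6 in that order around it. C3 is the ketone carbon and carries the oxygen. Its ring neighbours are C6 and C5. C6 bears one hydrogen and is doubly bonded to C8. C8 carries the trimethylsilyl group through the silicon atom and has C5 as its other ring neighbour. C5 is the one saturated carbon of the ring: it bears one hydrogen and the cyano group, and it is a stereocentre as drawn. The cyano group therefore stands on the carbon that links the ketone carbon to the silyl-bearing carbon.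

C3-C5 breaks, and this is the one bond lost outright. No bond forms between atoms that were apart in the ring. C3-C6 rises to a double bond, C8-C5 rises to a double bond, and C6-C8 drops to a single bond.

The four-membered ring is gone from the product, an open chain. C3 now bears two double bonds, one to oxygen and one to C6, and these make up the ketene end. C5 is a stereocentre no more: it is now an alkene carbon bearing its hydrogen and the cyano group. As drawn, the cyano group and the trimethylsilyl group lie on opposite sides of the new double bond.

The geometries come from B3LYP-D3(BJ)/def2-SVP; the barriers, electronic energies in the gas phase, count from the minimum at the reactant end of the path. 23.0 kcal/mol at B3LYP-D3(BJ)/def2-SVP, 21.1 kcal/mol at B3LYP-D3(BJ)/def2-TZVP: this step's barrier moves by -1.9 kcal/mol between the two. Among the 91 steps of its class computed alike the median move is -1.4 kcal/mol; between -1.9 kcal/mol and -1.1 kcal/mol lie eight of ten: this step lies at the lower edge of that span. What to allow for on a next step of this class computed alike: 0.5 kcal/mol around the barrier at B3LYP-D3(BJ)/def2-SVP with the class's median added, as in eight of ten or more of these steps. For this step the sum is 21.6 kcal/mol and the barrier at B3LYP-D3(BJ)/def2-TZVP 21.1 kcal/mol: 0.5 kcal/mol apart, within the allowance.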